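The bonds to be made and broken are read from the labels of the reaction `O=C(C(F)(F)F)[C:3]1=[CH:2][C:5](=O)[C@H:6]1Cl>>O=C(C(F)(F)F)/[C:3]([CH:2]=[C:5]=O)=[CH:6]/Cl`. The step drawn here, read from left to right, is an electrocyclic ring opening of a cyclobutenone to a vinylketene. One bond breaks: C5-C6, which joins the carbonyl carbon C5 to the chlorine-bearing carbon C6. No two atoms that stand apart on the reactant side become bonded on the product side. The reactant, `O=[C:5]1[CH:2]=[C:3](C(=O)C(F)(F)F)[C@@H:6]1Cl`, is a four-membered cyclic ketone with one carbon-carbon double bond in its ring. The product, `O=[C:5]=[CH:2]/[C:3](=[CH:6]\Cl)C(=O)C(F)(F)F`, is an open chain with a ketene at one end and a chlorine-bearing alkene carbon at the other. C2-C5 rises to a double bond, and C5 becomes the central carbon of the ketene. C3-C6 rises to a double bond. C2-C3, the double bond of the ring on the reactant side, drops to a single bond. The trifluoroacetyl group stands on C3, where it joins the carbon skeleton through its carbonyl carbon. C6 bears the chlorine and one hydrogen, and C2 bears one hydrogen. C6 is a stereocentre in the reactant and an alkene carbon in the product, where the drawn double bond places the chlorine cis to C2 across C3-C6.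

In this class one molecule becomes another; both reaction energies are differences between the reactant and the product, each at its lowest located minimum, product side less reactant side; everything here is at B3LYP-D3(BJ)/def2-SVP in the gas phase, the geometries and harmonic frequencies too; 298.15 K, every species an ideal gas at 1 atm. In electronic energy the reaction energy is -12.6 kcal/mol, in free energy -13.1 kcal/mol: this step's correction comes to -0.5 kcal/mol. The entropy term alone comes to -0.1 kcal/mol: as many molecules leave as entered, and what changes is mostly vibration; the rest of the correction, -0.4 kcal/mol, is zero-point energy and thermal enthalpy. Across all classes, over 14,077 computed steps in which one molecule becomes another (none larger than 26 non-hydrogen atoms), the correction has a median of 0.0 kcal/mol, and four in five lie between -1.7 kcal/mol and +2.8 kcal/mol; a step of an unknown class can go by its electronic reaction energy alone, give or take 2.8 kcal/mol. The 919 steps counted for this class have their median correction at -1.8 kcal/mol, and four in five of the corrections lie between -2.7 kcal/mol and -0.9 kcal/mol; this step lies over that range. With the class known, take 1.8 kcal/mol off a further step's electronic reaction energy to get the one in free energy, with a margin of 0.9 kcal/mol, as far as that range reaches from the median; neither margin says how accurate a reaction energy is at this level: each measures the spread of the correction. Worked on this step, the rule by the count of molecules keeps -12.6 kcal/mol; computed: -13.1 kcal/mol; 0.5 kcal/mol apart, inside the count's margin of 2.8 kcal/mol. By the class's rule the estimate is -12.6 kcal/mol less 1.8 kcal/mol, or -14.4 kcal/mol: a gap of 1.3 kcal/mol to the computed -13.1 kcal/mol, outside that rule's margin of 0.9 kcal/mol; the nearer estimate is the coarser one.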